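Notes to self, reading the groups straight off the drawing: `CC(C)Cc1cc[c:4](-[c:2]2[n:9][o:6][c:1](=O)[o:3]2)cn1>>CC(C)Cc1cc[c:4]([N:9]=[C:2]=[O:3])cn1.O=[C:1]=[O:6]`. C4 is a carbon of a pyridine ring, and that ring also carries an isobutyl group on the carbon next to its nitrogen. C4 is bonded to C2 of a five-membered ring, whose atoms run C2, N9, O6, C1, O3. C2 has N9 and O3 as neighbours in the ring. C1 carries the carbonyl oxygen and sits between O6 and O3, and O6 is the oxygen bonded to N9. The step drawn here, read from left to right, is a loss of carbon dioxide from a dioxazolone to an isocyanate (the Lossen type). As drawn, C4-N9 forms, while C4-C2, N9-O6 and C1-O3 break. C2-O3 rises to a double bond, and O6-C1 likewise. C1 leaves with O6 and its carbonyl oxygen.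

The forecaster reasoned that N9-O6 and C1-O3 would be the two weak links of the ring. It expected those two to stretch together beside a carbonyl poised to leave as carbon dioxide. The forecaster argued that C4-C2 would stay intact until N9 had lost its oxygen. The forecaster concluded that C1-O3 would change before C4-C2. It pictured a path in two stages with carbon dioxide departing and the pyridyl group moving from C2 to N9 afterward. That migration would come behind the saddle point, so the transition state should be early. The barrier would be the cost of breaking the two weak ring bonds.

Now the calculation. Throughout, energies are given in electronic energy at B3LYP-D3(BJ)/def2-SVP in the gas phase, unless something else is named, and a barrier is counted from the minimum at the reactant end of the path. Also, the bond orders are of Wiberg's kind, in the IAO basis. The four bonds to watch are C4-N9, C4-C2, N9-O6 and C1-O3. 2% into the stretch of the path in which the bonds change, the electronic energy at B3LYP-D3(BJ)/def2-SVP in the gas phase stands at 10.9 kcal/mol above the minimum at the reactant end of the path; C4-N9 is 2.40 Å long (bond order 0.01), C4-C2 is 1.50 Å long (1.00), N9-O6 is 1.46 Å long (0.95), C1-O3 is 1.52 Å long (0.84).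

Where does the transition state lie? The transition state comes at 36% of the stretch of the path in which the bonds change. As to its position, the blind forecast that the transition state would be early does not hold: the four forming and breaking bonds have made 45% of their change in bond order at the transition state, on average: by that measure (under 40% early, over 60% late) it is central; where it lies on the way, in per cent of the stretch, is another measure. The climb to this saddle point comes out as a barrier of 44.3 kcal/mol in electronic energy above the minimum at the reactant end of the path at ωB97M-V/def2-TZVP//B3LYP-D3(BJ)/def2-SVP in the gas phase. Next to it stands a barrier of 41.7 kcal/mol in electronic energy above the minimum at the reactant end of the path at B3LYP-D3(BJ)/def2-SVP in the gas phase. The blind forecast of 29.0 kcal/mol for the barrier in electronic energy above the minimum at the reactant end of the path at B3LYP-D3(BJ)/def2-SVP in the gas phase was 12.7 kcal/mol too low.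

Do the bonds change together or one after the other? C1-O3 reaches half of its change at 19% of the stretch of the path in which the bonds change, and N9-O6 reaches half of its change at 30% of that stretch. Then C4-N9 reaches half of its change at 61% of that stretch, and C4-C2 reaches half of its change at 62% of that stretch. Concerning the sequence, the blind forecast that C1-O3 would change before C4-C2 along the path holds: along the path C1-O3 changes before C4-C2. Along the path C4-C2 lags behind N9-O6. The blind forecast that the path would run in two stages does not hold: the path runs in one stage.

Back to C4-N9 and N9-O6 for one more look. 51% into the stretch of the path in which the bonds change, the electronic energy at B3LYP-D3(BJ)/def2-SVP in the gas phase stands at 35.8 kcal/mol above the minimum at the reactant end of the path; C4-N9 is 1.96 Å long (bond order 0.38), C4-C2 is 1.57 Å long (0.71), N9-O6 is 2.17 Å long (0.10), C1-O3 is 2.31 Å long (0.08). At 51% of that stretch the path is not yet at its end: the energy there lies 81.9 kcal/mol above the minimum at the product end of the path. The calculation gives a reaction energy of -46.1 kcal/mol in electronic energy between the minima at the two ends of the path at B3LYP-D3(BJ)/def2-SVP in the gas phase.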